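`C/[C:1](=[CH:5]/[C:4](c1ccc(Br)cc1)=[O:3])[O:8][CH:6]=O`

A methyl group sits on C1, a para-bromophenyl group on C4, and one hydrogen each on C5 and C6, in the reaction as drawn: `C/[C:1](=[CH:5]/[C:4](c1ccc(Br)cc1)=[O:3])[O:8][CH:6]=O>>C[C:1](/[CH:5]=[C:4](/c1ccc(Br)cc1)[O:3][CH:6]=O)=[O:8]`. As drawn, from left to right, this step is a 1,5-shift of an acyl group between the two oxygens of an enol ester of a 1,3-dicarbonyl compound.

Reactant and product are isomers: one neutral molecule, with the same atoms on each side and no formal charge anywhere. In the reactant, three carbons run in a row, C1, C5 and C4, and each end carbon carries an oxygen. C1 holds O8 by a single bond and is double-bonded to C5. C4 holds O3 as a ketone carbonyl and is joined directly to the aromatic ring, with bromine on the ring position opposite C4. The C1-C5 double bond is drawn with O8 and C4 on one side. O8 carries the formyl group, whose carbon C6 bears a hydrogen and a carbonyl oxygen of its own; that oxygen has no label and keeps its double bond to C6.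

The formyl group travels from one oxygen to the other: O8-C6 breaks and a new bond O3-C6 forms. Along the chain between the two oxygens, the double bonds trade places: O3-C4 drops to a single bond, C4-C5 rises to a double bond, C5-C1 drops to a single bond, and C1-O8 rises to a double bond. The methyl group, the aromatic ring and the hydrogens on C5 and C6 stay on their atoms. The product is a methyl ketone at C1 and an enol ester at C4, with O3 now bearing the formyl group and the new C4-C5 double bond drawn with C1 and O3 on one side.

Barriers from the reactant at its lowest located minimum, in electronic energy, in the gas phase, on geometries optimised at B3LYP-D3(BJ)/def2-SVP. 10.4 kcal/mol at B3LYP-D3(BJ)/def2-SVP, 9.9 kcal/mol at B3LYP-D3(BJ)/def2-TZVP: this step's barrier moves by -0.5 kcal/mol between the two. Eight of ten of the 160 steps of its class computed alike show a move between -0.5 kcal/mol and +0.7 kcal/mol, with a median of -0.1 kcal/mol: this step lies at the lower edge of that span. A small median move, -0.1 kcal/mol: on a next step of this class computed alike allow for 0.8 kcal/mol around the barrier at B3LYP-D3(BJ)/def2-SVP with the median added: so near the sum came to the barrier at B3LYP-D3(BJ)/def2-TZVP in eight of ten or more of these steps. On this step itself 10.4 kcal/mol with the median added gives 10.3 kcal/mol, 0.4 kcal/mol from the 9.9 kcal/mol at B3LYP-D3(BJ)/def2-TZVP: within that allowance.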